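What can be read off the drawing alone? The reactant `C=N[C:3](=[O:2])[CH:4](O)[C:5](=C)C` has a carbonyl carbon, C3, that carries the oxygen O2 and, on its other side, a nitrogen bearing a methylene group. Next to C3 stands C4, which holds a hydroxyl group, one hydrogen and C5. C5 is the inner carbon of an isopropenyl group, with a methyl and a terminal methylene on it. In the product `C=N[C:3]1([C:5](=C)C)[O:2][CH:4]1O` that isopropenyl group stands on C3, and O2 bridges C3 and C4 in a ring of three atoms.

Which bonds have to change for that? C4-C5 breaks. C3-C5 forms. C4-O2 forms as well, and C3-O2 drops to a single bond. The reacting atoms C3, O2, C4 and C5 make up a ring of four atoms at the transition state.

What would one expect with nothing but these structures in hand? The forecaster reasoned that a neutral shift with no helper at all, one that gives up a carbonyl group for a small ring, should be costly. It reasoned that the product should lie well above the reactant, so the saddle point would come late. The forecaster pictured the isopropenyl group crossing first, and it thought that O2 would close onto C4 only once the group was largely across. A single barrier with two stages along the path was therefore what the forecaster expected.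

Each of these claims needs a number, and numbers need conventions. For the energies, the level is B3LYP-D3(BJ)/def2-SVP in the gas phase and the energies are given in electronic energy, unless something else is named; a barrier is counted from the minimum at the reactant end of the path. For the bonds, the charges are IAO charges and the bond orders are of Wiberg's kind, in the IAO basis.

Where do the three bonds around C5 and O2 stand partway up the climb? In the calculation, at 24% of the stretch of the path in which the bonds change the electronic energy at B3LYP-D3(BJ)/def2-SVP in the gas phase is 54.4 kcal/mol above the minimum at the reactant end of the path, with C3-C5 at 1.96 Å (bond order 0.28), C4-O2 at 2.32 Å (0.11), C4-C5 at 2.01 Å (0.54).

The next thing to know is where the top of the path lies: the transition state lies at 43% of the stretch of the path in which the bonds change. On its position, the blind forecast that the transition state would be late does not hold: judged by how far the bond changes have come, the transition state is central.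

How do the bonds compare at that top? At the transition state, C4-O2 is less advanced than C4-C5, and C3-C5 is further along than C4-O2 at the transition state.

A comparison at one place does not give the sequence over the whole path, which needs a common yardstick for every bond. C4-C5 reaches half of its change at 27% of the stretch of the path in which the bonds change. C4-O2 reaches half of its change at 68% of that stretch. As to the sequence, the blind forecast that C4-C5 would change before C4-O2 along the path holds: along the path C4-C5 changes before C4-O2. The forecast that the path would run in two stages does not hold: along the path the bonds change in one stage.

What remains to be looked at near the product end is the closing contact between O2 and C4, together with the old link from C4 to the migrating group. There, at 99% of the stretch of the path in which the bonds change the electronic energy at B3LYP-D3(BJ)/def2-SVP in the gas phase is 36.3 kcal/mol above the minimum at the reactant end of the path, with C3-C5 at 1.50 Å (bond order 0.95), C4-O2 at 1.59 Å (0.80), C4-C5 at 2.41 Å (0.01).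

How high is the summit itself? The optimised path has a barrier of 68.3 kcal/mol in electronic energy above the minimum at the reactant end of the path at B3LYP-D3(BJ)/def2-SVP in the gas phase. Does a second functional with another basis on the same geometries move it? It yields a barrier of 67.9 kcal/mol in electronic energy above the minimum at the reactant end of the path at ωB97M-V/def2-TZVP//B3LYP-D3(BJ)/def2-SVP in the gas phase. Concerning the height, the blind forecast of 55.0 kcal/mol for the barrier in electronic energy above the minimum at the reactant end of the path at B3LYP-D3(BJ)/def2-SVP in the gas phase came out 13.3 kcal/mol too low.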